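In `C[Si](C)(C)[C:2](=[CH2:3])[CH2:5][O:9][C:4](C)=[S:1]`, a trimethylsilyl group sits on C2, the middle carbon of the three-carbon unit C3, C2, C5. C3 is a methylene end with a double bond to C2. C5 is a methylene carrying O9. On the other side of O9 stands C4, which bears a methyl group and a double bond to S1.

The reaction as drawn is `C[Si](C)(C)[C:2](=[CH2:3])[CH2:5][O:9][C:4](C)=[S:1]>>C[Si](C)(C)[C:2]([CH2:3][S:1][C:4](C)=[O:9])=[CH2:5]`. S1-C3 forms and O9-C5 breaks. C4-O9 rises to a double bond, and C5-C2 rises to a double bond. S1-C4 drops to a single bond, and C2-C3 drops to a single bond. At the transition state the reacting atoms form a ring of six atoms, a chair.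

As drawn, from left to right, this step is a concerted [3,3] rearrangement of an O-allylic thiono compound to the S-allylic thiolo compound.

How high is the barrier of this step? Unless something else is named, an energy here is an electronic energy at ωB97M-V/def2-TZVP on geometries from B3LYP-D3(BJ)/def2-SVP in the gas phase, and a barrier is counted from the reactant at its lowest located minimum. The saddle point stands at a 33.8 kcal/mol barrier above the reactant at its lowest located minimum, in electronic energy at ωB97M-V/def2-TZVP//B3LYP-D3(BJ)/def2-SVP in the gas phase.

Does that figure stay put when the vibrations of the molecule enter? Zero-point energy comes in next, and the step shows a 32.2 kcal/mol barrier above the reactant at its lowest located minimum, in electronic energy with zero-point energy at ωB97M-V/def2-TZVP//B3LYP-D3(BJ)/def2-SVP in the gas phase.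

What becomes of it as an enthalpy? The enthalpy of activation is the enthalpy of the saddle point minus that of the reactant, at a stated temperature. Here the step has a 32.0 kcal/mol barrier above the reactant at its lowest located minimum, in enthalpy at ωB97M-V/def2-TZVP//B3LYP-D3(BJ)/def2-SVP in the gas phase. Put as a shift, the barrier, counted from the reactant at its lowest located minimum, falls by 1.8 kcal/mol when enthalpy takes the place of electronic energy at B3LYP-D3(BJ)/def2-SVP in the gas phase.

And as a free energy? The step now shows a 33.0 kcal/mol barrier above the reactant at its lowest located minimum, in free energy (harmonic, 1 atm) at ωB97M-V/def2-TZVP//B3LYP-D3(BJ)/def2-SVP in the gas phase. A separate treatment of the low modes brings a 32.8 kcal/mol barrier above the reactant at its lowest located minimum, in free energy (low modes after Grimme, 1 atm) at ωB97M-V/def2-TZVP//B3LYP-D3(BJ)/def2-SVP in the gas phase.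

Does the standard state matter? With the harmonic treatment, the step has a 33.0 kcal/mol barrier above the reactant at its lowest located minimum, in free energy (harmonic, 1 M) at ωB97M-V/def2-TZVP//B3LYP-D3(BJ)/def2-SVP in the gas phase. With the low modes treated separately, it has a 32.8 kcal/mol barrier above the reactant at its lowest located minimum, in free energy (low modes after Grimme, 1 M) at ωB97M-V/def2-TZVP//B3LYP-D3(BJ)/def2-SVP in the gas phase.

What do other levels make of the same geometries? Side by side, the barrier in electronic energy above the reactant at its lowest located minimum in the gas phase, always with the saddle point and the minima on both sides as optimised at B3LYP-D3(BJ)/def2-SVP, comes to 28.6 kcal/mol at B3LYP-D3(BJ)/def2-SVP, 27.4 kcal/mol at B3LYP-D3(BJ)/def2-TZVP, 34.3 kcal/mol at ωB97X-D/def2-TZVP and 33.8 kcal/mol at ωB97M-V/def2-TZVP. Set against the level that made the geometries, going from B3LYP-D3(BJ)/def2-SVP to B3LYP-D3(BJ)/def2-TZVP//B3LYP-D3(BJ)/def2-SVP, in electronic energy in the gas phase, lowers the barrier, counted from the reactant at its lowest located minimum, by 1.2 kcal/mol. In the same comparison, going from B3LYP-D3(BJ)/def2-SVP to ωB97X-D/def2-TZVP//B3LYP-D3(BJ)/def2-SVP, in electronic energy in the gas phase, raises the barrier, counted from the reactant at its lowest located minimum, by 5.7 kcal/mol.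

Where does the step lead?

The step has a reaction energy of -12.4 kcal/mol between the minima at the two ends of the path, in electronic energy at ωB97M-V/def2-TZVP//B3LYP-D3(BJ)/def2-SVP in the gas phase.

It also shows a reaction energy of -11.5 kcal/mol between the minima at the two ends of the path, in electronic energy at B3LYP-D3(BJ)/def2-SVP in the gas phase.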